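`CO/[CH:6]=[CH:2]/[CH2:8][B:7](OC)OC.[CH2:3]=[O:1]`

Note to self: the ring to hold in mind is the six reacting atoms at the saddle point, C6, C2, C8, B7, O1 and C3, closed into a boat, and the reaction it belongs to is `CO/[CH:6]=[CH:2]/[CH2:8][B:7](OC)OC.[CH2:3]=[O:1]>>CO[C@@H:6]([CH:2]=[CH2:8])[CH2:3][O:1][B:7](OC)OC`.

Walk along the reactants. C6 carries a methoxy group and is double-bonded to C2. That double bond is drawn trans, with the methoxy group and C8 on opposite sides. C2 is joined to the methylene carbon C8, and C8 is joined to B7, which bears two methoxy groups. The other partner is formaldehyde: C3 double-bonded to O1, with two hydrogens on C3. So there is a three-carbon chain with boron at one end and a methoxy group at the other, plus one carbon-oxygen double bond.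

Now the product. B7 bears three oxygens as drawn: O1 and the two methoxy oxygens. Carbon is gone from boron altogether. C8 is now the terminal methylene of a vinyl group, with C2 as its inner carbon. C3 is a methylene between C6 and O1. C6 bears a hydrogen, the methoxy group, the vinyl group and C3, and it is drawn as a stereocentre.

Reading across, two bonds form, C6-C3 and B7-O1, and one breaks, C8-B7. C2-C8 rises to a double bond and C6-C2 drops to a single bond, so the double bond has shifted one position along the chain. O1-C3 drops to a single bond. Boron leaves one end of the chain, and the new carbon-carbon bond lands on the other end. Two molecules go in, one comes out, and every atom of both partners stays in the product.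

How high is the barrier through this boat?

Energies are electronic, at B3LYP-D3(BJ)/def2-SVP; the barrier is counted from the complex of the two partners; each number in a solvent rests on single points at the gas-phase geometries and is set against the gas phase; 0.5 kcal/mol or less counts as about the same.

For this step the calculation gives a barrier of 13.4 kcal/mol in the gas phase.

For acetonitrile, the conductor-like model lowers the barrier by 0.8 kcal/mol; SMD lowers it by 1.1 kcal/mol.

For toluene, the conductor-like model lowers the barrier by 0.4 kcal/mol; SMD lowers it by 0.4 kcal/mol: both count as about the same as in the gas phase.

In the conductor-like model the barrier comes out about the same in acetonitrile and in toluene: 0.4 kcal/mol apart.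

The charges are IAO charges.

The labelled atoms are C6, C2 and C8 of the chain, B7, and C3 and O1 of the formaldehyde: C6-C3 and B7-O1 form, C8-B7 breaks, C2-C8 rises to a double bond, C6-C2 drops to a single bond and O1-C3 drops to a single bond.

At the transition state the labelled atoms bear 0.27 e less charge, signs aside, than at the reactant end of the path.

Take 100 steps computed alike whose labelled atoms bear over 0.10 e less charge, signs aside, at the transition state: acetonitrile in the conductor-like model lowers the barrier in 31 of them, leaves it about the same in 37 and raises it in 32; this step is among the 31 with the lower barrier; in SMD acetonitrile lowers this step's barrier.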